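Notes on this ring closure, so I can redo it cold. The step as drawn: `N(/c1c(C)cc([c:5]c1)N(C(c1ccco1)=O)C[CH:3]=[CH2:2])=C(/S)Nc1cc(Cl)c(cc1OC)OC>>c1c(Cl)c(cc(OC)c1N/C(S)=N/c1c(C)cc2N(C[CH:3][CH2:2][c:5]2c1)C(=O)c1ccco1)OC`.

C5 is the aryl carbon with the open valence. One ring neighbour carries a hydrogen; the other bears the amide nitrogen. That nitrogen holds the furan-ring carbonyl group and the allyl chain: a methylene, then C3, then the terminal C2. The aryl ring also carries a methyl group and the nitrogen of the sulfur-bearing arm. The chlorine and the two methoxy groups sit on the other aryl ring.

What happens here is an attack of an aryl radical on an allyl group that closes a six-membered ring.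

Now the bonds. C2-C5 forms, and the C2-C3 double bond falls to a single bond. Nothing drawn breaks. In the product, C3 carries the open valence, and the new ring is fused to the aryl ring.

Open questions: how far apart are C2 and C5 in the transition state, and how much has C2-C3 stretched there?

The optimised reactant has C2-C3 at 1.32 Å at the start of the path. The transition state shows C2-C5 of length 2.34 Å at the saddle and a C2-C3 distance of 1.34 Å at the saddle point. With the ring closed, the structure has C2-C5 of length 1.51 Å in the path's last minimum and a C2-C3 distance of 1.49 Å at the product end of the path.

That leaves two questions: how high does the barrier lie, and where does the step land?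

For the energies, barriers start from the starting minimum, in gas-phase free energy (low modes after Grimme, 1 atm and 298 K). The energies and structures were taken from OrbMol v2, a neural network potential.

The step has to clear a 5.2 kcal/mol barrier. For the whole step, the computation finds a reaction energy of -38.5 kcal/mol between the minima at either end. The path began from a single initial conformer. The potential was built to copy ωB97M-V/def2-TZVPD.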